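`C[N:4]1[C:9](=[O:8])[C:10](=O)[C:1](Cl)=[C:2]1c1c(F)c(F)c(F)c(F)c1F>>C/[N:4]=[C:2](\c1c(F)c(F)c(F)c(F)c1F)[C:1](Cl)=[C:10]=O.[C-:9]#[O+:8]`

`CC(C)O[C:2]1=[C:1](Cl)[C:10](=[O:6])[C:9](=[O:8])[N:4]1C>>CC(C)O/[C:2]([C:1](Cl)=[C:10]=[O:6])=[N:4]\C.[C-:9]#[O+:8]`

One class holds both reactions shown: taken from left to right as drawn, either one is a loss of carbon monoxide from a pyrrole-2,3-dione to an imidoylketene.

Both reactions start from the same ring and take it apart at the same places. On the left-hand side of each stands one molecule, a five-membered ring with one nitrogen and two neighbouring carbonyl groups. On the right-hand side of each stand two molecules: an open-chain imidoylketene and carbon monoxide. The carbon monoxide is made of C9 and O8, the ring carbonyl bonded to N4. Two bonds are gone on the right-hand side: N4-C9 breaks and C9-C10 breaks. No bond on the right-hand side joins two atoms that were unbonded on the left-hand side; the new bonding lies in bonds already there. N4-C2 rises to a double bond. C10-C1 rises to a double bond, and that is the ketene end of the chain. C1-C2 drops to a single bond. C9-O8, a double bond in the ring, is the triple bond of carbon monoxide on the right-hand side.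

The one group that is changed stands on C2. The pentafluorophenyl member has its pentafluorophenyl ring there, bonded through carbon; the isopropoxy member has its isopropoxy group there, bonded through oxygen. On the left-hand side C2 is a ring carbon, and on the right-hand side it is the carbon of the carbon-nitrogen double bond. On both sides the group sits on an atom whose bonds change. C2 is an end of N4-C2 and of C1-C2. The group sits next to N4, an end of the broken N4-C9. C9 and C10 lie further off.

A difference of 1.0 kcal/mol or less is too close to call; above that, the lower reaction energy is the more negative or less positive one; right-hand side less left-hand side, taken between the separate, relaxed molecules of the two sides: that is either member's reaction energy; neither the kind of energy nor the level changes: each number is an electronic reaction energy at B3LYP-D3(BJ)/def2-SVP; the same structures, those optimised in the gas phase, are used in both media.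

Taken in the gas phase, the reaction energy is 43.8 kcal/mol in the pentafluorophenyl member's case and 46.3 kcal/mol in the isopropoxy member's; the two differ by 2.5 kcal/mol, with the pentafluorophenyl member the lower.

The reaction energies in a conductor-like polarizable continuum model of acetonitrile are 48.3 kcal/mol (the pentafluorophenyl member) and 51.8 kcal/mol (the isopropoxy member): a difference of 3.5 kcal/mol, and the pentafluorophenyl member lies lower.

Subtracting the pentafluorophenyl member's reaction energy from the isopropoxy member's gives the energy of a formal exchange: the isopropoxy member's reaction forwards, the pentafluorophenyl member's backwards.

On going from the gas phase to the conductor-like model of acetonitrile the reaction energy of the pentafluorophenyl member shifts by +4.5 kcal/mol, the one of the isopropoxy member by +5.5 kcal/mol; the difference was +2.5 kcal/mol and becomes +3.5 kcal/mol: a change of 1.0 kcal/mol.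

From 139 reactions of this class 202 pairs were formed and counted: a pair's difference changes by a median of 0.7 kcal/mol, against 4.5 kcal/mol for a reaction energy alone, both as sizes; in eight pairs out of ten the change is 1.6 kcal/mol or less; 150 pairs can be ranked in the gas phase, and in the conductor-like model of acetonitrile the ranking is unchanged in 135, reversed in none and lost, as too close, in 15; this pair was itself counted.

Given a further pair from this class, take the difference as it stands in the gas phase and use that value in the conductor-like model of acetonitrile: eight pairs out of ten stay within 1.6 kcal/mol; the ranking is kept in 135 of 150 ranked pairs; single reaction energies are shifted at least twice as much, 4.5 kcal/mol against 0.7 kcal/mol in the median; the 1.6 kcal/mol reflects how the differences scatter, not how accurate the continuum model is.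

This pair's own difference changes by 1.0 kcal/mol between the two settings, within the rule's 1.6 kcal/mol; the ranking is the same both times: the pentafluorophenyl member lies lower in the gas phase and in the conductor-like model of acetonitrile.

How often such an estimate holds was counted on some computed cases of the class; for further cases it may hold less often.

The gas-phase reaction energies are better taken from ωB97M-V/def2-TZVP, which on the same geometries gives +33.5 kcal/mol for the pentafluorophenyl member and +36.0 kcal/mol for the isopropoxy member.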